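`CO[c:11]1[n:7][n:9][cH:2][n:4][n:8]1.[CH:3]#[CH:10]`

A methoxy group sits on C11 and a single hydrogen on C2 of the six-membered ring, and each alkyne carbon, C3 and C10, carries one hydrogen: `CO[c:11]1[n:7][n:9][cH:2][n:4][n:8]1.[CH:3]#[CH:10]>>CO[C@:11]12[N:7]=[N:9][C@H:2]([N:4]=[N:8]1)[CH:10]=[CH:3]2`

The step drawn here, read from left to right, is a Diels-Alder reaction of an azine with an alkyne.

What are the molecules on the two sides? The azine `CO[c:11]1[n:7][n:9][cH:2][n:4][n:8]1` has a ring of two carbons, C11 and C2, and four nitrogens. C11 lies between N7 and N8, C2 lies between N9 and N4, and two nitrogens separate the carbons along either path round the ring. The alkyne `[CH:3]#[CH:10]` consists of C3 and C10, joined by a triple bond. The product `CO[C@:11]12[CH:3]=[CH:10][C@H:2]([N:9]=[N:7]1)[N:4]=[N:8]2` is bicyclic: C11 and C2 are its bridgeheads, linked by three bridges of two atoms each, N7-N9, N8-N4 and C3-C10.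

Which bonds are new, and which are gone? Two bonds form: C11-C3 and C2-C10. No bond breaks as drawn. C3-C10 is a double bond on the product side. N7-N9 and N8-N4 each rise to a double bond, while C11-N7, C11-N8, N9-C2 and N4-C2 each drop to a single bond.

What surrounds the reacting carbons in the product? C11 is bonded to the methoxy oxygen, N7, N8 and C3; C2 is bonded to its hydrogen, N9, N4 and C10.

The energies are electronic, in the gas phase; the two levels differ in how the energy is computed, not in the structures: the geometries are those of B3LYP-D3(BJ)/def2-SVP; by reaction energy is meant the difference between the separate, relaxed molecules of the two sides.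

This step's reaction energy is -36.4 kcal/mol at B3LYP-D3(BJ)/def2-SVP and -31.7 kcal/mol at B3LYP-D3(BJ)/def2-TZVP, a shift of +4.7 kcal/mol.

Among the 182 steps counted for this class, the median shift is +5.2 kcal/mol, with eight of ten between +4.1 kcal/mol and +6.1 kcal/mol; this step is among those counted and lies inside that span.

With a further step of this class in hand, add 5.2 kcal/mol to its reaction energy at B3LYP-D3(BJ)/def2-SVP to estimate the one at B3LYP-D3(BJ)/def2-TZVP; 1.1 kcal/mol is the margin, that span's farthest reach from its median; the margin is on the shift between the two levels alone, not on how accurate either level is.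

This step by the rule: -36.4 kcal/mol plus 5.2 kcal/mol comes to -31.2 kcal/mol, where B3LYP-D3(BJ)/def2-TZVP gives -31.7 kcal/mol; the difference, 0.5 kcal/mol, is inside the margin; the rule aside, 4.7 kcal/mol separates the value at B3LYP-D3(BJ)/def2-SVP from the value at B3LYP-D3(BJ)/def2-TZVP.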